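Look at the reacting atoms in this drawing: `C1CCC(/[N:3]=[CH:7]/[CH:6]=[N+:1]=[N-:4])C1>>C1CCC([n:3]2[n:4][n:1][cH:6][cH:7]2)C1`. What sits on N3? A cyclopentyl group, bonded through one of its ring carbons. C7 and C6 each carry one hydrogen, and N4 is the open end of the chain and bears no substituent. The step drawn here, read from left to right, is a ring closure of an alpha-diazoimine to a 1,2,3-triazole. What do you have on the left? An open chain of five atoms, N3, C7, C6, N1 and N4, in which N3 is the imine nitrogen, doubly bonded to C7, and C6 is the diazo carbon. The formal charges stand in the diazo group: plus on N1, minus on N4. And on the right? A neutral molecule with a new five-membered ring, made of three nitrogens side by side and two carbons. Which bond is new? N3-N4 forms, and it joins the two ends of the chain, so the ring closes. Which bond is gone? None: the drawing breaks no bond between these atoms. What changes among the bonds that remain? N3-C7 and C6-N1 each drop to a single bond, and C7-C6 rises to a double bond. Geometries, harmonic frequencies and energies are all computed at B3LYP-D3(BJ)/def2-SVP in the gas phase; each reaction energy is the difference between the reactant and the product, each at its lowest located minimum: what the product side has, less what the reactant side has; throughout this class one molecule becomes another. In electronic energy the reaction energy is -22.6 kcal/mol, with zero-point energy -20.0 kcal/mol: this step's correction comes to +2.6 kcal/mol. Every vibration keeps some energy even at absolute zero, its zero-point energy; no molecule is gained or lost here, so the correction reflects stiffer or softer vibrations, not more or fewer of them. Across all classes, over 14,077 computed steps in which one molecule becomes another (none larger than 26 non-hydrogen atoms), the correction has a median of 0.0 kcal/mol, and four in five lie between -0.9 kcal/mol and +1.8 kcal/mol; without a class to go by, the estimate is the electronic reaction energy itself, give or take 1.8 kcal/mol. Set apart as this class, 92 counted steps show a median correction of +2.1 kcal/mol, with +1.8 kcal/mol to +2.5 kcal/mol for four in five; the step told here stands over that range. The class's rule gives a further step's reaction energy with zero-point energy as its electronic reaction energy plus 2.1 kcal/mol, give or take 0.4 kcal/mol (how far that range reaches from its median); the margins told here describe the correction's spread, not the reaction energy's accuracy. This step by the coarser rule: -22.6 kcal/mol unchanged, against -20.0 kcal/mol from the calculation, a gap of 2.6 kcal/mol, outside that rule's margin of 1.8 kcal/mol. The class's rule on this step: -22.6 kcal/mol plus 2.1 kcal/mol gives -20.5 kcal/mol, 0.5 kcal/mol from the computed -20.0 kcal/mol, outside the class's margin of 0.4 kcal/mol; here the class's rule comes nearer.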